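`O=c1o[cH:3][cH:4][nH:2]1>>O=C1O[CH2:3][C-:4]=[NH+:2]1` is the first reaction, and four of its atoms are named here. C3 is a ring carbon bonded to the ring oxygen and to C4, and it bears one hydrogen of its own. C4 is the neighbouring ring carbon, placed between C3 and N2, and H4 is the hydrogen on it. N2 is the ring nitrogen; it bears a hydrogen and is also bonded to the carbonyl carbon.

`C/[C:1](O)=[C:12](/N)[C:6](=[O:5])[NH2:8]>>C[C:1](O)([C:12](N)=[C:6]=[O:5])[NH2:8]` is the second reaction, with five named atoms. C1 is an alkene carbon with a methyl group and a hydroxyl group on it. C12 is the other alkene carbon; it bears an amino group and is bonded to C6. C6 is the carbon of a primary amide group, O5 is its doubly bonded oxygen, and N8 is the amide nitrogen with its two hydrogens.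

The molecule at the start of the first reaction is a ring of five members: a carbonyl carbon, an oxygen, two carbons and a nitrogen. The carbonyl oxygen stands outside the ring. Three hydrogens are attached to the ring, two on carbon and one on nitrogen.

H4 leaves C4 and goes to C3. C4-H4 breaks and C3-H4 forms. C4-C3 drops to a single bond, and N2-C4 rises to a double bond. At the end C3 is a methylene carbon with two hydrogens, C4 has no hydrogen and is drawn with a negative formal charge, and N2, which keeps its hydrogen, is drawn with a positive one. The ring and the carbonyl group are kept. At the saddle point C3, C4 and H4 form a ring of three; N2 lies outside it, at the end of a bond whose order changes.

The molecule at the start of the second reaction is an open chain with a methyl group, a hydroxyl group, an amino group and an amide group along it. N8 moves from C6 to C1, past C12. C6-N8 breaks and C1-N8 forms. C12-C1 drops to a single bond, and C6-C12 rises to a double bond. O5 is drawn doubly bonded to C6 on both sides of the arrow. At the end C1 is a saturated carbon with four different neighbours: the methyl group, the hydroxyl group, N8 and C12. C12, C6 and O5 are joined by two double bonds in a row, a ketene group absent at the start, and the amide group is gone. At the saddle point C1, C12, C6 and N8 form a ring of four; O5 lies outside it.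

Read side by side, both reactions move one group from an atom to another atom of the same molecule. In both, a bond between two carbons ends single while a bond next to it ends double. Nothing is split off and nothing is added in either.

The travelling group is a single hydrogen atom in the first reaction and an amino group, a nitrogen with two hydrogens, in the second. The hydrogen goes to the adjacent atom; the amino group skips one atom, the carbon in between. The first reaction keeps a ring and ends with two formal charges; the second has no ring drawn and ends without charges. The amino group takes its two hydrogens along, and every bond to hydrogen drawn at the start of the second reaction is drawn at its end.

Sorted by what goes in, what comes out and which atoms take part, one or more of the bonds that form or break in the first reaction end at a hydrogen atom, in the second reaction none does; both start from one molecule and end as one.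

All barriers here stand at ωB97M-V/def2-TZVP on geometries from B3LYP-D3(BJ)/def2-SVP in the gas phase; each barrier is counted from the minimum at the reactant end of the path. Temperature 298.15 K; zero-point and thermal terms from a frequency calculation at B3LYP-D3(BJ)/def2-SVP.

For the first reaction, in kcal/mol: 55.5 in electronic energy, 52.8 with zero-point energy, 52.7 as an enthalpy, 52.9 as a free energy (harmonic, 1 atm), 52.9 as a free energy (low modes after Grimme, 1 M). The barrier of the second reaction, kind by kind, in kcal/mol: 52.2 (electronic energy), 51.1 (with zero-point energy), 50.6 (enthalpy), 51.8 (free energy, harmonic, 1 atm), 51.6 (free energy, low modes after Grimme, 1 M).

From 1 atm to 1 M neither free-energy barrier moves: in each reaction one species becomes one saddle point. Apart from the standard state, the last step moves the first reaction's barrier by 0.0 and the second's by -0.2 kcal/mol: the low modes' treatment after Grimme.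

With the hydrogen shift placed beside the amino shift, in electronic energy the first reaction's barrier is the higher by 3.3 kcal/mol, in free energy (low modes after Grimme, 1 M) by 1.3 kcal/mol: the gap has shrunk by 2.0 kcal/mol.

For the hydrogen shift and the amino shift in turn, adding zero-point energy moves the first reaction's barrier by -2.7 and the second reaction's by -1.1 kcal/mol: the first reaction's step is the lower by 1.6 kcal/mol. Three bonds to hydrogen are drawn in the ring compound and eight in the open-chain amide, and the first reaction has three modes above 2,500 cm-1 in the reactant and two at the saddle point; the second has eight and eight; in both the first count equals the number of bonds to hydrogen atoms. C4-H4 breaks on the way of the hydrogen from C4 to C3, and the modes above 2,500 cm-1 move the first reaction's barrier by -4.8 and the second's by 0.0 kcal/mol: the first reaction's part is the lower by 4.8 kcal/mol; all other modes together move the first's by +2.1 and the second's by -1.1 kcal/mol. Here a hydrogen travels in one reaction and an amino group in the other, and as in 79 of 100 pairs of this kind, the reaction with a hydrogen among the atoms whose bonds form or break has the lower zero-point step. The modes above 2,500 cm-1 are the stretches of the bonds to hydrogen; in the first reaction the one such bond that breaks has no stretch of that kind at the saddle point: it has become the motion over the barrier, which carries no zero-point energy: so the first reaction's barrier with zero-point energy falls.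

Hydrogen shifts from carbon to carbon form a family of their own, and the first reaction's zero-point step, -2.7 kcal/mol, lies at the last tenth of the 830 reactions from one molecule, where a hydrogen goes from carbon to carbon: median -3.7, first and last tenth -5.2 and -2.7 kcal/mol. The amino shift, with C1, C12, C6 and N8 in its ring of four, has its own family too: among the 2,894 reactions from one molecule with no hydrogen among the atoms whose bonds form or break, whose changing bonds close a ring of four, the zero-point step has a median of -1.9 and its first and last tenth at -3.3 and -0.8 kcal/mol: the second reaction's, -1.1 kcal/mol, lies between these two tenths.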